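Two bonds have to be made in `CC[C:8]#[N+:4][O-:7].FC(F)(F)[C:6]#[N:5]>>CC[c:8]1[n:4][o:7][c:6](C(F)(F)F)[n:5]1`: C8-N5 and O7-C6. What else does the drawing ask of these atoms? C8-N4 and N5-C6 stand as triple bonds on the left and as bonds of a ring on the right. The product holds a ring of five atoms, closed through C8, N4, O7, C6 and N5, with the ethyl group on C8 and the trifluoromethyl group on C6. The step drawn here, read from left to right, is a 1,3-dipolar cycloaddition of a nitrile oxide to a cyano group.

A sceptic's question comes next: how high is the saddle point between these two ends? And above what is that height counted? One saddle point can carry several honest numbers, and each of them needs its energy, its zero and its method named. The level is ωB97M-V/def2-TZVP//B3LYP-D3(BJ)/def2-SVP in the gas phase, the energies are given in electronic energy and a barrier is counted from the separated molecules, unless something else is named. On those terms the calculation finds a barrier of 8.5 kcal/mol above the separated molecules, in electronic energy at ωB97M-V/def2-TZVP//B3LYP-D3(BJ)/def2-SVP in the gas phase.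

That figure starts from two molecules apart. What happens to the count once the two partners have met? The step then has a barrier of 14.4 kcal/mol above the complex of the two partners, in electronic energy at ωB97M-V/def2-TZVP//B3LYP-D3(BJ)/def2-SVP in the gas phase. What gap separates the two zeros on the method that produced the geometries? Counted from the complex of the two partners the barrier in electronic energy at B3LYP-D3(BJ)/def2-SVP in the gas phase is 7.5 kcal/mol higher than counted from the separated molecules. Keep basis-set superposition in mind: with a double-zeta basis, partners that sit close use each other's basis functions, so the complex and the saddle point both come out a few kcal/mol too low relative to the separated molecules.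

Now the method itself comes under question. Hold the structures still and change only the functional and the basis: what does each give? Keeping the structures of the saddle point and of the minima on both sides as B3LYP-D3(BJ)/def2-SVP gave them, the barrier in electronic energy above the separated molecules in the gas phase is 6.2 kcal/mol at B3LYP-D3(BJ)/def2-SVP, 8.5 kcal/mol at B3LYP-D3(BJ)/def2-TZVP, 8.6 kcal/mol at M06-2X/6-31G(d), 11.9 kcal/mol at ωB97X-D/def2-TZVP and 8.5 kcal/mol at ωB97M-V/def2-TZVP. Each method also has its own offset from the geometry's level, and a sceptic asks for it in plain figures. First, set against B3LYP-D3(BJ)/def2-SVP, B3LYP-D3(BJ)/def2-TZVP//B3LYP-D3(BJ)/def2-SVP raises the barrier, counted from the separated molecules, by 2.3 kcal/mol; both barriers are in electronic energy in the gas phase. Then, set against B3LYP-D3(BJ)/def2-SVP, M06-2X/6-31G(d)//B3LYP-D3(BJ)/def2-SVP raises the barrier, counted from the separated molecules, by 2.4 kcal/mol; both barriers are in electronic energy in the gas phase. Finally, set against B3LYP-D3(BJ)/def2-SVP, ωB97X-D/def2-TZVP//B3LYP-D3(BJ)/def2-SVP raises the barrier, counted from the separated molecules, by 5.7 kcal/mol; both barriers are in electronic energy in the gas phase.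

Where does the step lead? The path has a -52.3 kcal/mol reaction energy between the minima at the two ends of the path, in electronic energy at B3LYP-D3(BJ)/def2-SVP in the gas phase. It also has a -58.3 kcal/mol reaction energy between the minima at the two ends of the path, in electronic energy at ωB97M-V/def2-TZVP//B3LYP-D3(BJ)/def2-SVP in the gas phase.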